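Question: for the addition of `[CH2:6]=[CH:5]OCC` to `[CH2:4]=[CH:9][CH:1]=[O:3]`, how high is the barrier at each of three levels of theory when all structures come from one optimisation?

The bonds change in a ring of six reacting atoms at the saddle point: O3, C1, C9 and C4 of `[CH2:4]=[CH:9][CH:1]=[O:3]`, and C5 and C6 of `CCO[CH:5]=[CH2:6]`. The labelled reaction is `[CH2:4]=[CH:9][CH:1]=[O:3].CCO[CH:5]=[CH2:6]>>CCO[C@H:5]1[CH2:4][CH:9]=[CH:1][O:3][CH2:6]1`. Reading round this ring, C4-C5 forms and O3-C6 forms; these are the two new bonds. Within the four-atom chain of the aldehyde, C4-C9 drops to a single bond, C9-C1 rises to a double bond, and C1-O3 drops to a single bond. In the vinyl ether, C5-C6 drops to a single bond. The ethoxy group stays on C5, which becomes a stereocentre in `CCO[C@H:5]1[CH2:4][CH:9]=[CH:1][O:3][CH2:6]1`. The carbon end of the aldehyde chain, C4, therefore meets the carbon that bears the ethoxy group, and the oxygen end, O3, meets the methylene end C6. The saddle point is the endo one.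

The saddle point and the minima on both sides were optimised at B3LYP-D3(BJ)/def2-SVP in the gas phase. Each of the two remaining levels is a single point on those structures. Two things are open. How high is the climb from the two separate molecules at the level of the optimisation? What do the two single-point levels make of the same climb?

An energy needs its convention, and here barriers are counted from the separated molecules; unless something else is named they are given in electronic energy, in the gas phase, at B3LYP-D3(BJ)/def2-SVP.

For the level of the optimisation, the calculation finds a barrier of 25.0 kcal/mol in electronic energy above the separated molecules at B3LYP-D3(BJ)/def2-SVP in the gas phase. The single point named next yields a barrier of 31.5 kcal/mol in electronic energy above the separated molecules at B3LYP/6-31G(d)//B3LYP-D3(BJ)/def2-SVP in the gas phase. The remaining single point has a barrier of 31.0 kcal/mol in electronic energy above the separated molecules at M06-2X/def2-TZVP//B3LYP-D3(BJ)/def2-SVP in the gas phase.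

What is released once the ring of the product has closed? At the level of the optimisation the answer is a -26.9 kcal/mol reaction energy in electronic energy between the separate, relaxed molecules of the two sides at B3LYP-D3(BJ)/def2-SVP in the gas phase. The following level comes with a -21.3 kcal/mol reaction energy in electronic energy between the separate, relaxed molecules of the two sides at B3LYP/6-31G(d)//B3LYP-D3(BJ)/def2-SVP in the gas phase. The third is a -27.6 kcal/mol reaction energy in electronic energy between the separate, relaxed molecules of the two sides at M06-2X/def2-TZVP//B3LYP-D3(BJ)/def2-SVP in the gas phase.

Now the shifts of the barrier, in the same order of levels. Set against B3LYP-D3(BJ)/def2-SVP, B3LYP/6-31G(d)//B3LYP-D3(BJ)/def2-SVP raises the barrier, counted from the separated molecules, by 6.5 kcal/mol, both in electronic energy in the gas phase. Set against B3LYP-D3(BJ)/def2-SVP, M06-2X/def2-TZVP//B3LYP-D3(BJ)/def2-SVP raises the barrier, counted from the separated molecules, by 6.0 kcal/mol, both in electronic energy in the gas phase.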